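`CC[C:8](C(=O)OC)=[N+:1]=[N-:7].c1coc([C:3]#[CH:2])c1`

What becomes of the barrier when the ethyl group on C8 of this diazo ester is replaced by a methylsulfonyl group?

Let us begin with the drawings. The ethyl member is `CC[C:8](C(=O)OC)=[N+:1]=[N-:7].c1coc([C:3]#[CH:2])c1>>CC[C@:8]1(C(=O)OC)[N:1]=[N:7][CH:2]=[C:3]1c1ccco1`, and the methylsulfonyl member is `COC(=O)[C:8](S(C)(=O)=O)=[N+:1]=[N-:7].c1coc([C:3]#[CH:2])c1>>COC(=O)[C@@:8]1(S(C)(=O)=O)[N:1]=[N:7][CH:2]=[C:3]1c1ccco1`. Both start from the same alkyne, `[CH:2]#[C:3]c1ccco1`, whose internal carbon C3 carries the furan ring and whose terminal carbon C2 carries a hydrogen. In each diazo partner C8 carries the ester group and one further group, and that further group is the one thing changed. Two bonds form, C8-C3 and N7-C2, and a ring of five atoms closes, made of C8, N1, N7, C2 and C3. C8-N1 drops to a single bond, and C2-C3 drops from a triple to a double bond. The varied group sits directly on an atom that gains a bond.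

From these structures one would expect the furan ring to push electron density into the alkyne. The forecaster reasoned that the methylsulfonyl group would make the diazo compound much more electron-poor than the ethyl group would. Beside the ester, that group should lower the empty orbital of the dipole and improve its match with the alkyne. The ethyl group was thought to make the dipole more nucleophilic and less well matched. Charge transfer in the transition state should then be stronger for the methylsulfonyl member, and the barrier should fall. The forecaster expected the methylsulfonyl member to have the lower barrier, and it guessed how wide the gap would be.

What follows is electronic energy at ωB97M-V/def2-TZVP on geometries from B3LYP-D3(BJ)/def2-SVP in the gas phase, with each barrier counted from the separated molecules, wherever nothing else is named. The blind forecast that the methylsulfonyl member would have the lower barrier does not hold: the barrier in electronic energy above the separated molecules at ωB97M-V/def2-TZVP//B3LYP-D3(BJ)/def2-SVP in the gas phase for the methylsulfonyl member, 20.9 kcal/mol, is higher than that for the ethyl member, 17.2 kcal/mol. Stated from one member to the other, the barrier in electronic energy above the separated molecules at ωB97M-V/def2-TZVP//B3LYP-D3(BJ)/def2-SVP in the gas phase of the ethyl member lies 3.7 kcal/mol below that of the methylsulfonyl member. The blind forecast of 3.0 kcal/mol for the gap by which the methylsulfonyl member would lie below the other, both barriers taken in electronic energy above the separated molecules at ωB97M-V/def2-TZVP//B3LYP-D3(BJ)/def2-SVP in the gas phase, came out 6.7 kcal/mol too large.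

Now to the transition states, beginning at the atom that carries the change. The bond orders are of Wiberg's kind, in the IAO basis, at B3LYP-D3(BJ)/def2-SVP. The forming bond at that atom is C8-C3, and its partner is N7-C2. N7-C2 and C8-C3 are about equally far along at the transition state of the ethyl member. The two members are about the same in the mean share of their change in bond order that the two forming bonds have made, the share of its change in bond order that C8-C3 has made, the share of its change in bond order that N7-C2 has made and the synchronicity, all at the transition state. The transition state is early in both members.

Where the step ends comes next: the reaction energy in electronic energy between the separate, relaxed molecules of the two sides at ωB97M-V/def2-TZVP//B3LYP-D3(BJ)/def2-SVP in the gas phase for the ethyl member, -52.8 kcal/mol, is lower than that for the methylsulfonyl member, -50.9 kcal/mol. For the closing comparison, look at the barriers once again: the barrier in electronic energy above the separated molecules at B3LYP-D3(BJ)/def2-SVP in the gas phase for the methylsulfonyl member, 13.2 kcal/mol, and that for the ethyl member, 12.7 kcal/mol, are about the same.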